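`CO[C:5](=O)[C@@:9]1(C)[CH:1]=[CH:7][C:6](c2ccccn2)=[CH:3]1`

Take a look at the ring first. You have five carbons in it, and C9 is the one saturated member: it carries a methyl group and the ester group, whose carbonyl carbon is C5. On one side of C9 stands C1, a ring carbon with one hydrogen, double-bonded to C7. On the other side stands C3, also with one hydrogen, double-bonded to C6, and C6 carries a pyridyl group. A single bond joins C6 and C7, and that closes the ring.

Here is the step as drawn: `CO[C:5](=O)[C@@:9]1(C)[CH:1]=[CH:7][C:6](c2ccccn2)=[CH:3]1>>CO[C:5](=O)[C@@H:1]1[C:9](C)=[CH:3][C:6](c2ccccn2)=[CH:7]1`

The step drawn here, read from left to right, is a [1,5]-sigmatropic shift of an acyl group around a cyclopentadiene ring.

Now read the two sides against each other. What has to happen? C5-C9 breaks and C5-C1 forms, so the ester group moves from C9 to its neighbour C1. On the right, C9 carries the methyl group and is double-bonded to C3, C1 carries the ester group and a hydrogen, and C6 is double-bonded to C7, while C1-C7 and C3-C6 have dropped to single bonds.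

What would you expect from these structures alone? The forecaster pictured a single concerted shift across the ring edge. It reasoned that the path should hold one transition state and no intermediate. Both bonds were expected to change in the same region of the path. The forecaster reasoned that the methyl group would end up on a double bond, and that this would make the step release energy. The forecaster concluded that the transition state should therefore be early. The forecaster guessed a height for the barrier from what an ester walking around a substituted ring should need.

Now to the calculation. The level is B3LYP-D3(BJ)/def2-SVP in the gas phase and the energies are given in electronic energy, unless something else is named; a barrier is counted from the minimum at the reactant end of the path. Charges are IAO charges and bond orders are Wiberg bond orders in the IAO basis.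

Watch C5 and its two partners, C9 and C1. At 25% of the stretch of the path in which the bonds change the electronic energy at B3LYP-D3(BJ)/def2-SVP in the gas phase is 15.2 kcal/mol above the minimum at the reactant end of the path, with C5-C1 at 2.14 Å (bond order 0.10), C5-C9 at 1.64 Å (0.80).

Where does the transition state lie? The transition state lies at 52% of the stretch of the path in which the bonds change. The blind forecast that the transition state would be early does not hold: judged by how far the bond changes have come at the transition state, 50% on average (under 40% early, over 60% late), the transition state is central; the per cent of the stretch says where it lies on the way, which is another measure.

Now look at C5 again, with C1 on one side and C9 on the other. At 52% of the stretch of the path in which the bonds change the electronic energy at B3LYP-D3(BJ)/def2-SVP in the gas phase is 28.9 kcal/mol above the minimum at the reactant end of the path, with C5-C1 at 1.90 Å (bond order 0.42), C5-C9 at 1.91 Å (0.42). The point at 52% of that stretch is not the path's end: its energy stands 31.6 kcal/mol above the minimum at the product end of the path. The step has a -2.7 kcal/mol reaction energy in electronic energy between the minima at the two ends of the path at B3LYP-D3(BJ)/def2-SVP in the gas phase.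

How high is the climb? The calculation finds a barrier of 31.6 kcal/mol in electronic energy above the minimum at the reactant end of the path at ωB97M-V/def2-TZVP//B3LYP-D3(BJ)/def2-SVP in the gas phase. The path's own energies show a barrier of 28.9 kcal/mol in electronic energy above the minimum at the reactant end of the path at B3LYP-D3(BJ)/def2-SVP in the gas phase. The blind forecast of 27.0 kcal/mol for the barrier in electronic energy above the minimum at the reactant end of the path at B3LYP-D3(BJ)/def2-SVP in the gas phase came out 1.9 kcal/mol too low, which counts as a hit.

In what sequence do the two bonds change? The blind forecast that the two bonds would change together along the path is left without a verdict here.

What of the shape of the path as a whole? The forecast that the path would run in one stage holds: the path has a single stage.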